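The question is how high the barrier of the step `Fc1cccc(/[CH:6]=[CH:7]/[CH2:1][Si:4](F)(F)F)c1>>Fc1cccc([C@@H:6]([CH:7]=[CH2:1])[Si:4](F)(F)F)c1` stands at each of six levels of theory, and how far those values lie from one another.

As drawn, the trifluorosilyl group sits on C1, a methylene end, with Si4 bearing three fluorine atoms. C1 is joined to C7, the middle carbon, and C7 is double-bonded to C6. C6 carries one hydrogen and the fluorinated benzene ring. In the product Si4 stands on C6, and C6 then holds four different groups: the ring, a hydrogen, Si4 and C7. Two bonds are drawn as changing partners: Si4-C1 breaks and Si4-C6 forms in the same step. Between the carbons, C1-C7 rises to a double bond and C7-C6 drops to a single bond.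

As drawn, from left to right, this step is a 1,3-silyl shift of an allylsilane.

The saddle point and the minima on both sides were optimised at B3LYP-D3(BJ)/def2-SVP, and each other level is a single point on those geometries. How high is the barrier at the geometry's own level? What do the other five levels give for this same saddle point? What separates the two ends of the path? And how far from the first value does each of the others lie?

Energies are given in electronic energy at B3LYP-D3(BJ)/def2-SVP in the gas phase and a barrier is counted from the reactant at its lowest located minimum, unless something else is named. The starting value for the comparison is a 47.2 kcal/mol barrier at B3LYP-D3(BJ)/def2-SVP in the gas phase, in electronic energy, above the reactant at its lowest located minimum. The first single point returns a 50.4 kcal/mol barrier at B3LYP/6-31G(d)//B3LYP-D3(BJ)/def2-SVP in the gas phase, in electronic energy, above the reactant at its lowest located minimum. A second functional enters with a 46.5 kcal/mol barrier at M06-2X/6-311+G(d,p)//B3LYP-D3(BJ)/def2-SVP in the gas phase, in electronic energy, above the reactant at its lowest located minimum. Keeping that functional and taking the other basis set leads to a 46.5 kcal/mol barrier at M06-2X/def2-TZVP//B3LYP-D3(BJ)/def2-SVP in the gas phase, in electronic energy, above the reactant at its lowest located minimum. A third functional opens the last pair with a 47.3 kcal/mol barrier at ωB97X-D/def2-SVP//B3LYP-D3(BJ)/def2-SVP in the gas phase, in electronic energy, above the reactant at its lowest located minimum. Its partner in the pair comes to a 48.8 kcal/mol barrier at ωB97X-D/def2-TZVP//B3LYP-D3(BJ)/def2-SVP in the gas phase, in electronic energy, above the reactant at its lowest located minimum.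

Now the two ends of the path, in the same order of levels. The calculation starts here from a 5.9 kcal/mol reaction energy at B3LYP-D3(BJ)/def2-SVP in the gas phase, in electronic energy, between the reactant and the product, each at its lowest located minimum. The first single point returns an 8.0 kcal/mol reaction energy at B3LYP/6-31G(d)//B3LYP-D3(BJ)/def2-SVP in the gas phase, in electronic energy, between the reactant and the product, each at its lowest located minimum. The second functional brings a 5.1 kcal/mol reaction energy at M06-2X/6-311+G(d,p)//B3LYP-D3(BJ)/def2-SVP in the gas phase, in electronic energy, between the reactant and the product, each at its lowest located minimum. Its other basis set brings a 6.1 kcal/mol reaction energy at M06-2X/def2-TZVP//B3LYP-D3(BJ)/def2-SVP in the gas phase, in electronic energy, between the reactant and the product, each at its lowest located minimum. The third functional opens with a 5.6 kcal/mol reaction energy at ωB97X-D/def2-SVP//B3LYP-D3(BJ)/def2-SVP in the gas phase, in electronic energy, between the reactant and the product, each at its lowest located minimum. The final entry is a 6.3 kcal/mol reaction energy at ωB97X-D/def2-TZVP//B3LYP-D3(BJ)/def2-SVP in the gas phase, in electronic energy, between the reactant and the product, each at its lowest located minimum.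

That leaves the distance of each barrier from the starting value. Taking the levels in the same order, set against B3LYP-D3(BJ)/def2-SVP, B3LYP/6-31G(d)//B3LYP-D3(BJ)/def2-SVP raises the barrier, counted from the reactant at its lowest located minimum, by 3.2 kcal/mol; both barriers are in electronic energy in the gas phase. Within the next pair, set against B3LYP-D3(BJ)/def2-SVP, M06-2X/6-311+G(d,p)//B3LYP-D3(BJ)/def2-SVP moves the barrier, counted from the reactant at its lowest located minimum, by 0.7 kcal/mol: the two values count as about the same; both barriers are in electronic energy in the gas phase. For its second member, set against B3LYP-D3(BJ)/def2-SVP, M06-2X/def2-TZVP//B3LYP-D3(BJ)/def2-SVP moves the barrier, counted from the reactant at its lowest located minimum, by 0.7 kcal/mol: the two values count as about the same; both barriers are in electronic energy in the gas phase. Turning to the last pair, set against B3LYP-D3(BJ)/def2-SVP, ωB97X-D/def2-SVP//B3LYP-D3(BJ)/def2-SVP moves the barrier, counted from the reactant at its lowest located minimum, by 0.1 kcal/mol: the two values count as about the same; both barriers are in electronic energy in the gas phase. Finally, set against B3LYP-D3(BJ)/def2-SVP, ωB97X-D/def2-TZVP//B3LYP-D3(BJ)/def2-SVP raises the barrier, counted from the reactant at its lowest located minimum, by 1.6 kcal/mol; both barriers are in electronic energy in the gas phase.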